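Notes on this one, for later. The forecaster could see the structures, the level, the medium and the bonds that change; it could see no number from the calculation.

The step as drawn is `CC/[CH:2]=[N+:5](/C)[CH2-:9].Cl[C:1]#[CH:8]>>CC[C@H:2]1[N:5](C)[CH2:9][C:1](Cl)=[CH:8]1`. The step drawn here, read from left to right, is a 1,3-dipolar cycloaddition of an azomethine ylide to an alkyne. Partner A is `[CH2-:9]/[N+:5](C)=[CH:2]\CC`, which bears C2, N5 and C9, and partner B is `[CH:8]#[C:1]Cl`, which bears C1 and C8.

In partner A, N5 carries a formal positive charge and a methyl group, C2 carries an ethyl group, and C9 is a bare methylene end with a formal negative charge. In partner B, C1 carries the chlorine and C8 carries a hydrogen, and the two are joined by a triple bond. Two bonds form, C2-C8 and C9-C1. C2-N5 drops to a single bond. C8-C1 is a triple bond on the left and a double bond on the right. The product is a five-membered ring that holds N5, with the chlorine on C1 and the ethyl group on C2.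

The forecaster reasoned that an unstabilised ylide with a methyl group on nitrogen would be a strong, electron-rich dipole. It thought the main interaction would be donation from the ylide into the alkyne. It reasoned that chlorine would lower the empty orbital of the alkyne and make C1 the more electrophilic carbon. The forecaster assumed that bending the linear alkyne carbons would cost something, and it judged that the reactive ylide would make up for that cost. From that balance the forecaster guessed a figure for a concerted barrier. The forecaster expected the nucleophilic methylene C9 to attack C1, which should give C9-C1 the shorter forming distance at the transition state. C2-C8 would stay the longer of the two, with the ethyl-bearing C2 at one end and the hydrogen-bearing C8 at the other. The forecaster argued that an exothermic step with long forming bonds would have an early transition state.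

That is the reasoning; now the calculation, one question at a time. For the frontier orbitals of the separate molecules, the gap from the HOMO of partner A to the LUMO of partner B at B3LYP-D3(BJ)/def2-SVP, 5.0 eV, is smaller than the gap from the HOMO of partner B to the LUMO of partner A at B3LYP-D3(BJ)/def2-SVP, 7.6 eV.

For the energies, unless something else is named, an energy here is an electronic energy at ωB97M-V/def2-TZVP on geometries from B3LYP-D3(BJ)/def2-SVP in the gas phase and a barrier is counted from the separated molecules. The calculated climb is a barrier of 3.4 kcal/mol above the complex of the two partners, in electronic energy at ωB97M-V/def2-TZVP//B3LYP-D3(BJ)/def2-SVP in the gas phase. Next comes a barrier of 0.9 kcal/mol above the separated molecules, in electronic energy at ωB97M-V/def2-TZVP//B3LYP-D3(BJ)/def2-SVP in the gas phase. The blind forecast of 9.0 kcal/mol for the barrier in electronic energy above the separated molecules at ωB97M-V/def2-TZVP//B3LYP-D3(BJ)/def2-SVP in the gas phase proved 8.1 kcal/mol too high. For the whole step the calculation has a reaction energy that comes to -94.1 kcal/mol between the separate, relaxed molecules of the two sides, in electronic energy at ωB97M-V/def2-TZVP//B3LYP-D3(BJ)/def2-SVP in the gas phase.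

Now the saddle point itself, which carries a single imaginary frequency of 240i cm-1. Within that motion, of the stretching of the two forming bonds in the imaginary mode, C2-C8 makes up 25%. The same mode gives the other share: of the stretching of the two forming bonds in the imaginary mode, C9-C1 makes up 75%.

Then the geometry, one forming bond at a time. The optimised structure has a C2-C8 distance of 2.69 Å at the transition state. The forecast of 2.40 Å for C2-C8 proved 0.29 Å too short. The second forming bond comes in with a C9-C1 distance of 2.56 Å. The forecast of 2.25 Å for C9-C1 proved 0.31 Å too short. For comparison, the finished ring has a C2-C8 distance of 1.51 Å at the product end of the path and a C9-C1 distance of 1.50 Å.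

Reaching the shapes of the saddle point comes at a price, and the electronic distortion energy of partner B at B3LYP-D3(BJ)/def2-SVP in the gas phase, 6.1 kcal/mol, is larger than that of partner A, 4.0 kcal/mol. Against that price stands an electronic interaction energy of -11.9 kcal/mol between the two distorted partners at the transition state at B3LYP-D3(BJ)/def2-SVP in the gas phase.

Turning to the bonds, bond orders are Wiberg bond orders in the IAO basis, at B3LYP-D3(BJ)/def2-SVP. The two new bonds appear as C2-C8 with a bond order of 0.14 at the transition state and C9-C1 with a bond order of 0.17. The bonds already present in the partners show C2-N5 with a bond order of 1.36, C9-N5 with a bond order of 1.34 and C8-C1 with a bond order of 2.65. C9-C1 and C2-C8 are about equally far along at the transition state. On average the two forming bonds stand at 14% of their change in bond order at the transition state. The blind forecast that the transition state would be early holds: the transition state is early.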